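`COC(=O)[C:9](C#N)=[N+:6]=[N-:3].CC[C:7](C)=[S:5]`

Take the ring of five atoms in which the bonds change: C9, N6, N3, C7 and S5. You can find all five in the reaction as drawn: `COC(=O)[C:9](C#N)=[N+:6]=[N-:3].CC[C:7](C)=[S:5]>>CC[C@:7]1(C)[N:3]=[N:6][C@:9](C#N)(C(=O)OC)[S:5]1`. The step drawn here, read from left to right, is a 1,3-dipolar cycloaddition of a diazo compound to a thiocarbonyl group.

Read the left side with me. C9 carries the ester group and the cyano group, and a double bond joins it to N6. N6 has a formal positive charge, and N3, at the end of the chain, has a formal negative charge. In the second molecule, C7 carries a methyl group and an ethyl group, and a double bond joins it to S5.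

Now read the right side and count the neighbours of each ring atom. S5 is bonded to C7 and to C9. N3 is bonded to C7 and to N6, and a double bond joins N3 and N6. C9 has four neighbours: S5, N6, the ester group and the cyano group. C7 also has four: S5, N3, the methyl group and the ethyl group. A ring has closed, and the drawing shows no formal charge any more.

What forms, then? Two bonds, C9-S5 and N3-C7. What else can you read from the drawing? C9-N6 drops to a single bond. S5-C7 drops to a single bond. N6-N3 is drawn double on both sides.

Now for the calculation. The level is B3LYP-D3(BJ)/def2-SVP in the gas phase and the energies are given in electronic energy, unless something else is named; a barrier is counted from the complex of the two partners. Bond orders are Wiberg bond orders in the IAO basis.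

Put your eye on C9-S5 and N3-C7. At 4% of the stretch of the path in which the bonds change the electronic energy at B3LYP-D3(BJ)/def2-SVP in the gas phase is 8.2 kcal/mol above the complex of the two partners, with C9-S5 at 2.79 Å (bond order 0.05), N3-C7 at 2.56 Å (0.06). Along the path the bonds change in one stage.

Where does the transition state lie? The transition state lies at 45% of the stretch of the path in which the bonds change. How high does it stand? The calculation has a barrier of 16.7 kcal/mol in electronic energy above the complex of the two partners at B3LYP-D3(BJ)/def2-SVP in the gas phase. Beside that stands a barrier of 19.5 kcal/mol in electronic energy above the complex of the two partners at ωB97M-V/def2-TZVP//B3LYP-D3(BJ)/def2-SVP in the gas phase. How far have the bond changes come at the transition state? Judged by how far the bond changes have come at the transition state, 37% on average (under 40% early, over 60% late), the transition state is early; the per cent of the stretch says where it lies on the way, which is another measure.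

Now look again at C9-S5 and N3-C7. At 45% of the stretch of the path in which the bonds change the electronic energy at B3LYP-D3(BJ)/def2-SVP in the gas phase is 16.7 kcal/mol above the complex of the two partners, with C9-S5 at 2.44 Å (bond order 0.33), N3-C7 at 2.08 Å (0.39). The point at 45% of that stretch is not the path's end: its energy stands 26.0 kcal/mol above the minimum at the product end of the path. The step has a reaction energy in electronic energy between the minima at the two ends of the path at B3LYP-D3(BJ)/def2-SVP in the gas phase that comes to -9.3 kcal/mol. B3LYP-D3(BJ)/def2-SVP puts this step's reaction energy too high: on the same geometries ωB97M-V/def2-TZVP gives -16.9 kcal/mol.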